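`O=[c:2]1[o:3][n:1][c:6]([CH2:5]c2ccc(-c3cc(F)cc(F)c3)cc2)[o:8]1`

C6 of the reactant carries a methylene carbon, C5, and C5 is joined to a benzene ring. At the para position, that ring bears a further benzene ring with two fluorines, each meta to the link between the rings. As drawn, the reaction is `O=[c:2]1[o:3][n:1][c:6]([CH2:5]c2ccc(-c3cc(F)cc(F)c3)cc2)[o:8]1>>O=[C:2]=[O:3].Fc1cc(F)cc(-c2ccc([CH2:5][N:1]=[C:6]=[O:8])cc2)c1`. The step drawn here, read from left to right, is a loss of carbon dioxide from a dioxazolone to an isocyanate (the Lossen type).

The ring of the reactant has five members. It runs from the carbonyl carbon C2 through O3 to N1, on to C6, and through O8 back to C2. Besides its two ring oxygens, C2 carries an unlabelled oxygen outside the ring, joined by a double bond. N1 has two neighbours, O3 and C6, and bears no hydrogen. C5 has two hydrogens, and its heavy-atom neighbours are C6 and a carbon of the benzene ring.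

The product side has two molecules. One is carbon dioxide, with C2 between O3 and the unlabelled oxygen. The other is the isocyanate, a chain that runs from the benzene ring through C5 and N1 to C6 and ends at O8.

The new bond is C5-N1. C5-C6 breaks, and C5 passes from C6 to N1. N1-O3 breaks, and C2-O8 breaks. O3-C2 rises to a double bond, and C6-O8 rises to a double bond.

One set of geometries, optimised at B3LYP-D3(BJ)/def2-SVP, serves both levels; the energies are electronic, in the gas phase; reaction energies are differences between the separate, relaxed molecules of the two sides. From B3LYP/def2-SVP to B3LYP-D3(BJ)/def2-SVP this step's reaction energy goes from -41.9 kcal/mol to -38.6 kcal/mol; that is a shift of +3.3 kcal/mol. Within the class, over 256 counted steps, the shift has its median at +3.5 kcal/mol; +3.2 kcal/mol to +4.2 kcal/mol holds eight of ten; this step, one of those counted, lies inside that span. On a further step of the class, add 3.5 kcal/mol to its reaction energy at B3LYP/def2-SVP to estimate the one at B3LYP-D3(BJ)/def2-SVP, give or take 0.7 kcal/mol, that span's farthest reach from its median; what the margin covers is the shift's spread among the counted steps, not the error of either level. Applied to this step, the rule turns -41.9 kcal/mol into -38.4 kcal/mol (plus 3.5 kcal/mol), where B3LYP-D3(BJ)/def2-SVP gives -38.6 kcal/mol, a gap of 0.2 kcal/mol, inside the margin.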